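`CS[C@@H]1C[C@@H:4]2[CH:6]=[CH:8][C@H:2]1[C:9](=O)[O:1]2`

Start with what stands on the reacting atoms. C2 carries the carbonyl carbon C9, and it is also bonded to C8 and to a ring carbon bearing a methylthio group. C4 carries the ring oxygen O1, and a methylene group links C4 to that same sulfur-bearing carbon. O1 is tied back to C9, so C9 and O1 form a bridge between C2 and C4. On the other side, the double bond between C6 and C8 spans the same two atoms.

The step as drawn is `CS[C@@H]1C[C@@H:4]2[CH:6]=[CH:8][C@H:2]1[C:9](=O)[O:1]2>>O=[C:9]=[O:1].CS[C@@H]1C[CH:4]=[CH:6][CH:8]=[CH:2]1`. The step drawn here, read from left to right, is a retro-Diels-Alder loss of carbon dioxide from the bicyclic adduct of a 2-pyrone and an alkene.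

Two bonds break here, C2-C9 and C4-O1. C2-C8 rises to a double bond, and so does C6-C4, while C8-C6 drops to a single bond. O1-C9 rises to a double bond as carbon dioxide leaves. The six-membered carbon ring stays, and the methylthio group rides along on it.

How high is the climb to the saddle point? From where is it counted, and how far does the number move with the method and the medium?

One ground rule comes first: unless something else is named, an energy here is an electronic energy at ωB97M-V/def2-TZVP on geometries from B3LYP-D3(BJ)/def2-SVP in the gas phase, and a barrier is counted from the reactant at its lowest located minimum. The bicyclic adduct faces a barrier above the reactant at its lowest located minimum, in electronic energy at ωB97M-V/def2-TZVP//B3LYP-D3(BJ)/def2-SVP in the gas phase that comes to 38.2 kcal/mol. A second starting point is the end of the path itself. That same saddle point also carries a barrier above the minimum at the reactant end of the path, in electronic energy at ωB97M-V/def2-TZVP//B3LYP-D3(BJ)/def2-SVP in the gas phase that comes to 36.5 kcal/mol.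

Now keep the geometries and change the method. On the geometries optimised at B3LYP-D3(BJ)/def2-SVP, the saddle point's and those of the minima on both sides, the barrier in electronic energy above the reactant at its lowest located minimum in the gas phase comes to 30.8 kcal/mol at B3LYP-D3(BJ)/def2-SVP, 37.7 kcal/mol at M06-2X/6-311+G(d,p), 36.0 kcal/mol at PBE0-D3(BJ)/def2-SVP, 34.9 kcal/mol at ωB97X-D/6-311+G(d,p) and 38.2 kcal/mol at ωB97M-V/def2-TZVP. The functional that made the geometries serves as the yardstick for three of the others. Set against B3LYP-D3(BJ)/def2-SVP, M06-2X/6-311+G(d,p)//B3LYP-D3(BJ)/def2-SVP raises the barrier, counted from the reactant at its lowest located minimum, by 6.9 kcal/mol, both in electronic energy in the gas phase. In the same way, set against B3LYP-D3(BJ)/def2-SVP, PBE0-D3(BJ)/def2-SVP//B3LYP-D3(BJ)/def2-SVP raises the barrier, counted from the reactant at its lowest located minimum, by 5.2 kcal/mol, both in electronic energy in the gas phase. Likewise, set against B3LYP-D3(BJ)/def2-SVP, ωB97X-D/6-311+G(d,p)//B3LYP-D3(BJ)/def2-SVP raises the barrier, counted from the reactant at its lowest located minimum, by 4.1 kcal/mol, both in electronic energy in the gas phase.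

Last comes the medium: two solvents, each treated with two continuum models. With the first solvent, the barrier, counted from the reactant at its lowest located minimum, falls by 2.4 kcal/mol on the way from the gas phase into a conductor-like polarizable continuum model of acetonitrile, at B3LYP-D3(BJ)/def2-SVP, in electronic energy, and the barrier, counted from the reactant at its lowest located minimum, falls by 2.1 kcal/mol on the way from the gas phase into the SMD (solvation model based on density) continuum model of acetonitrile, at B3LYP-D3(BJ)/def2-SVP, in electronic energy. With the second solvent, the barrier, counted from the reactant at its lowest located minimum, falls by 1.2 kcal/mol on the way from the gas phase into a conductor-like polarizable continuum model of toluene, at B3LYP-D3(BJ)/def2-SVP, in electronic energy, and the barrier, counted from the reactant at its lowest located minimum, moves by 1.0 kcal/mol, which counts as about the same, on the way from the gas phase into the SMD (solvation model based on density) continuum model of toluene, at B3LYP-D3(BJ)/def2-SVP, in electronic energy.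

That leaves the question of where the step leads. The step has a -8.3 kcal/mol reaction energy between the minima at the two ends of the path, in electronic energy at ωB97M-V/def2-TZVP//B3LYP-D3(BJ)/def2-SVP in the gas phase. The same path has a -12.2 kcal/mol reaction energy between the minima at the two ends of the path, in electronic energy at B3LYP-D3(BJ)/def2-SVP in the gas phase.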